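What can I read off this step from its structures, before any barrier comes in?

Begin with the groups at the reacting atoms, as the drawing gives them: `C=C[N:8]=[N+:9]=[N-:7].CS(=O)(=O)/[CH:6]=[CH:1]/C>>C=C[N:8]1[N:9]=[N:7][C@@H:6](S(C)(=O)=O)[C@@H:1]1C`. The step drawn here, read from left to right, is a 1,3-dipolar cycloaddition of an azide to an alkene.

In the azide, a vinyl group sits on N8, the nitrogen at one end of the chain N8, N9, N7. N9 carries the formal positive charge, and N7, the terminal nitrogen, carries the formal negative charge. In the alkene, the double bond joins C1 and C6, with one hydrogen on each carbon. C6 bears the methylsulfonyl group, C1 bears a methyl group, and these two groups are drawn trans across the double bond.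

Two bonds form: N8-C1 closes between the nitrogen bearing the vinyl group and the carbon bearing the methyl group, and N7-C6 closes between the terminal nitrogen and the carbon bearing the methylsulfonyl group. C1-C6 and N8-N9 each drop to a single bond. The product has a ring of five atoms in the order N8, N9, N7, C6, C1 and carries no formal charges, and C1 and C6 are drawn as stereocentres.

All barriers rest on electronic energies from B3LYP-D3(BJ)/def2-SVP; every structure stays as optimised in the gas phase; a solvent model changes the energy alone; as its zero a barrier has the separated molecules. From the gas phase to a conductor-like polarizable continuum model of toluene this step's barrier goes from 11.6 kcal/mol to 12.4 kcal/mol: the change of medium shifts the barrier by +0.8 kcal/mol. In the class as counted, 759 steps, the barrier shifts by a median of +0.9 kcal/mol, in eight of ten steps by +0.4 kcal/mol to +1.6 kcal/mol; this step is one of the counted; it lies within that span. For a further step that belongs to this class, the estimate of the barrier in the conductor-like model of toluene is the value in the gas phase plus 0.9 kcal/mol, the margin being 0.7 kcal/mol, the farthest that the span runs from its median; the margin speaks of the shift alone and leaves open whether the continuum model is right; with 0.7 kcal/mol of margin on 0.9 kcal/mol, eight cases of ten share the sign of the shift, while its size runs from +0.4 kcal/mol to +1.6 kcal/mol. For the step at hand, 11.6 kcal/mol plus 0.9 kcal/mol gives 12.5 kcal/mol; computed in the conductor-like model of toluene, the barrier is 12.4 kcal/mol, a distance of 0.1 kcal/mol, inside the margin; without the 0.9 kcal/mol of the rule the gap is 0.8 kcal/mol. This step's gas-phase barrier is better taken from ωB97M-V/def2-TZVP, which on the same geometries gives 18.7 kcal/mol.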